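Which bonds have to be made and which broken, atom by atom, in `CC(C)C[C:4]#[N+:2][N-:3][CH:9]=[CH2:8]>>CC(C)C[C:4]1=[N:2][N:3]=[CH:9][CH2:8]1`?

The step drawn here, read from left to right, is a 1,5-electrocyclisation of an N-vinyl nitrile imine.

One new bond is drawn, C4-C8, and it closes the ring. No link between two atoms is lost outright, and the other drawn changes are changes of bond order.

What becomes of the multiple bonds? C4-N2, a triple bond in the reactant, is a double bond in the product. C9-C8 drops to a single bond. N3-C9 rises to a double bond.

What are the two molecules? The reactant is an open chain with a formal positive charge on N2 and a formal negative charge on N3. The product is a five-membered ring of three carbons and two nitrogens, and it carries no formal charge.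

What sits at the atoms of the new bond and beside them? At C4 stands an isobutyl group. C8 is the methylene end of the vinyl group, and C9 bears one hydrogen.

Energies, geometries and harmonic frequencies alike come from B3LYP-D3(BJ)/def2-SVP, gas phase; throughout this class one molecule becomes another; both reaction energies are differences between the reactant and the product, each at its lowest located minimum, product side less reactant side. The correction of this step is +1.3 kcal/mol: its reaction energy is -36.6 kcal/mol in electronic energy and -35.3 kcal/mol with zero-point energy. With the count of molecules unchanged no vibration is won from free motion or lost to it; each vibration holds zero-point energy even at absolute zero, and the correction comes from how stiff the vibrations are on either side. Over all 14,077 computed steps in which one molecule becomes another, whatever their class, none larger than 26 non-hydrogen atoms, the correction has a median of 0.0 kcal/mol, and four in five lie between -0.9 kcal/mol and +1.8 kcal/mol; a step of an unknown class can go by its electronic reaction energy alone, give or take 1.8 kcal/mol. +1.5 kcal/mol is the median correction of 133 counted steps of this one class; four in five of them lie from +1.2 kcal/mol to +1.7 kcal/mol; this step's own correction lies inside that range. With the class known, add 1.5 kcal/mol to a further step's electronic reaction energy to get the one with zero-point energy, with a margin of 0.3 kcal/mol (how far that range reaches from its median); the two margins come from how far the corrections scatter; the error of the level itself is in neither. This step by the coarser rule: -36.6 kcal/mol unchanged, against -35.3 kcal/mol from the calculation, a gap of 1.3 kcal/mol, inside that rule's margin of 1.8 kcal/mol. The class's rule, worked likewise: -36.6 kcal/mol plus 1.5 kcal/mol gives -35.1 kcal/mol, 0.2 kcal/mol from the computed -35.3 kcal/mol, inside the class's margin of 0.3 kcal/mol; the nearer estimate is the class's. B3LYP-D3(BJ)/def2-SVP puts this step's electronic reaction energy too high: on the same geometries ωB97M-V/def2-TZVP gives -48.0 kcal/mol.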